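Two bonds have to be made in `C[C:6]#[N+:4][CH2-:9].COC[C:3]#[N:1]>>COC[C:3]1=[N:1][CH2:9][N:4]=[C:6]1C`: C6-C3 and C9-N1. No bond is drawn as breaking, and C3-N1 and C6-N4 are each drawn triple on the left and double on the right. As drawn, from left to right, this step is a 1,3-dipolar cycloaddition of a nitrile ylide to a nitrile. Partner A is `[CH2-:9][N+:4]#[C:6]C`, which bears N4, C6 and C9, and partner B is `COC[C:3]#[N:1]`, which bears N1 and C3.

A methyl group sits on C6, C9 is a methylene end with the formal negative charge, and N4 carries the formal positive charge. On partner B, C3 carries the methoxymethyl group. C6 joins C3 and C9 joins N1, so a ring closes through N4, with C3 and N1 still joined to each other. The product as drawn holds a five-membered ring. The methyl and methoxymethyl groups then stand on neighbouring ring atoms.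

Several questions are open at this stage. How long are the new bonds at the saddle point, how far has each come, and where does that point lie between the two ends of the path? The optimised structure has C6-C3 at 2.24 Å and C9-N1 at 2.41 Å at the transition state. The product end has a C6-C3 distance of 1.50 Å at the product end of the path and a C9-N1 distance of 1.45 Å.

To say how far each bond has come, a scale is needed. Charges are IAO charges and bond orders are Wiberg bond orders in the IAO basis, at B3LYP-D3(BJ)/def2-SVP. The computed structure carries a C6-C3 bond order of 0.28 at the transition state and a C9-N1 bond order of 0.21. C6-C3 stands at 27% of its change in bond order, and C9-N1 stands at 20% of its change in bond order. On average the two forming bonds stand at 24% of their change in bond order, and the saddle point is early.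

What of C3-N1 and C9-N4, the bonds already in place? The same geometry has a C3-N1 bond order of 2.60 at the transition state and a C9-N4 bond order of 1.53. Does the path pause anywhere between its two ends? In the calculation, along the path the bonds change in one stage.

Which partner gives electrons as the two meet? Between the frontier orbitals, the gap from the HOMO of partner B to the LUMO of partner A at B3LYP-D3(BJ)/def2-SVP, 7.9 eV, is larger than the gap from the HOMO of partner A to the LUMO of partner B at B3LYP-D3(BJ)/def2-SVP, 5.4 eV. For the atoms of partner A, the path starts from a charge of -0.09 e on C6 at the reactant end of the path and a charge of -0.28 e on C9, and the saddle region has a charge of 0.02 e on C6 at the transition state and a charge of -0.15 e on C9. For the atoms of partner B, the path starts from a charge of 0.12 e on C3 at the reactant end of the path and a charge of -0.24 e on N1, and the saddle region has a charge of 0.07 e on C3 at the transition state and a charge of -0.32 e on N1.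

Only now do the energies come in. What follows is electronic energy at PBE0-D3(BJ)/def2-SVP on geometries from B3LYP-D3(BJ)/def2-SVP in the gas phase wherever nothing else is named, with each barrier counted from the complex of the two partners. How high is the barrier? The calculation gives a 6.7 kcal/mol barrier in electronic energy above the complex of the two partners at PBE0-D3(BJ)/def2-SVP//B3LYP-D3(BJ)/def2-SVP in the gas phase.

What does it cost to bend each partner into its shape at the saddle point? Here, the electronic distortion energy of partner B at B3LYP-D3(BJ)/def2-SVP in the gas phase, 6.3 kcal/mol, is smaller than that of partner A, 11.9 kcal/mol. Set against the attraction between the bent partners, the 11.9 kcal/mol of electronic energy to distort partner A, the 6.3 kcal/mol of electronic energy to distort partner B and the electronic interaction energy of -16.0 kcal/mol between them add up to the barrier of 2.2 kcal/mol in electronic energy above the separated molecules at B3LYP-D3(BJ)/def2-SVP in the gas phase.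

Where does the step end? The two ends of the path are separated by a -67.4 kcal/mol reaction energy in electronic energy between the minima at the two ends of the path at PBE0-D3(BJ)/def2-SVP//B3LYP-D3(BJ)/def2-SVP in the gas phase. This step's reaction energy is better taken from ωB97M-V/def2-TZVP, which on the same geometries gives -60.4 kcal/mol.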